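Name the bonds to be made and broken by their atom labels, and start from the reaction as drawn: `C=C[C:3]#[N+:4][O-:7].CN(C)/[CH:1]=[CH:5]/C#N>>C=C[C:3]1=[N:4][O:7][C@@H:5](C#N)[C@@H:1]1N(C)C`. As drawn, from left to right, this step is a 1,3-dipolar cycloaddition of a nitrile oxide to an alkene. What do you have on the left? One molecule is `C=C[C:3]#[N+:4][O-:7]`, the nitrile oxide: C3 is triple-bonded to N4, N4 carries a positive formal charge, and O7, bonded to N4, carries the negative one. C3 bears a vinyl group. The other molecule is `CN(C)/[CH:1]=[CH:5]/C#N`, the alkene, with its double bond between C1 and C5. C1 bears a dimethylamino group, C5 bears a cyano group, and the two groups stand trans across that double bond as drawn. What is new on the right, in `C=C[C:3]1=[N:4][O:7][C@@H:5](C#N)[C@@H:1]1N(C)C`? You find two new bonds: C3-C1 forms and O7-C5 forms. And what is gone? No pair of bonded atoms comes apart: C1-C5 drops to a single bond, and C3-N4 is a double bond in the product. The product is one molecule with a ring of five atoms, and it carries no formal charges. C1 and C5 are both drawn as stereocentres there, each with one hydrogen.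

The two levels differ in how the energy is computed, not in the structures: the geometries are those of B3LYP-D3(BJ)/def2-SVP; the energies are electronic, in the gas phase; a reaction energy is the difference between the separate, relaxed molecules of the two sides. This step's reaction energy reads -25.8 kcal/mol at B3LYP-D3(BJ)/def2-SVP and -35.2 kcal/mol at ωB97M-V/def2-TZVP: a shift of -9.4 kcal/mol. Over 1,539 counted steps of this class, the shift has its median at -7.2 kcal/mol; -9.6 kcal/mol to -5.8 kcal/mol holds eight of ten; this step is among those counted and lies inside that span. As to a further step of the class, its reaction energy at B3LYP-D3(BJ)/def2-SVP less 7.2 kcal/mol stands for the one at ωB97M-V/def2-TZVP, allowing 2.4 kcal/mol, that span's farthest reach from its median; the margin is on the shift between the two levels alone, not on how accurate either level is. For this step the rule yields -25.8 kcal/mol less 7.2 kcal/mol, that is -33.0 kcal/mol, against -35.2 kcal/mol at ωB97M-V/def2-TZVP, 2.2 kcal/mol away, inside the margin.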